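At the reactant end of the path, before any bond has started to change, two separate molecules stand on the left of the arrow, and one ring stands on the right: `[CH:4]#[N+:6][NH-:8].C/[CH:3]=[CH:7]\C#N>>C[C@H:3]1[CH:4]=[N:6][NH:8][C@H:7]1C#N`.

The step drawn here, read from left to right, is a 1,3-dipolar cycloaddition of a nitrile imine to an alkene.

What is the nitrile imine? `[CH:4]#[N+:6][NH-:8]` is a chain of three heavy atoms. C4 carries one hydrogen and is joined by a triple bond to N6, which bears a formal positive charge. N6 is joined to N8, which carries one hydrogen and a formal negative charge. The two charges stand on neighbouring atoms, and the molecule as a whole is neutral. C4 and N8 are the ends of the chain, and N6 is its middle.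

What does the alkene bring? `C/[CH:3]=[CH:7]\C#N` has a double bond between C3 and C7, and each of these two carbons carries one hydrogen. C3 bears a methyl group and C7 bears a cyano group, so the two ends of the double bond carry different groups.

Which atoms meet? The labels of the product pair C4 with C3 and N8 with C7. The carbon end of the chain meets the carbon that bears the methyl group, and the nitrogen end meets the carbon that bears the cyano group. Two bonds form: C4-C3 and N8-C7.

What becomes of the bonds already there? C3-C7 drops to a single bond. C4-N6, drawn as a triple bond in the reactant, stands as a double bond in the product. No bond is drawn as broken, and atoms joined on the left stay joined on the right.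

What does the product look like? `C[C@H:3]1[CH:4]=[N:6][NH:8][C@H:7]1C#N` is a five-membered ring, and its atoms run C3, C4, N6, N8, C7 and back to C3. It has no formal charges. C4 still carries its hydrogen and N8 still carries its own. C3 bears the methyl group, C7 bears the cyano group, and both carbons are drawn as stereocentres.

What do the reacting atoms form on the way? At the saddle point C3, C4, N6, N8 and C7 form a ring of five atoms.

Counted from the complex of the two partners, the energies are electronic, at B3LYP-D3(BJ)/def2-SVP in the gas phase; how far a bond has come is measured by the share made of its change in Wiberg bond order from end to end of the path. 10.6 kcal/mol up to the saddle point, -48.2 kcal/mol from end to end of the path. At the saddle point C4-C3 measures 2.21 Å (bond order 0.31) and N8-C7 measures 2.50 Å (bond order 0.19).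

The 273 steps of its class, computed alike, have a median of 23% for how far the two forming bonds have come at the saddle point, and eight of ten lie between 19% and 26%; here it is 25% on the mean: this step lies at the upper edge of that span. Up to a reaction energy of -56.0 kcal/mol, their median, these steps make up the more downhill half, with saddle points at a median of 22%; the other half at 25%: in this class the bonds have come less far at the saddle points of the more downhill steps; this step is of the less downhill half. Three classes computed alike, in the order of their median reaction energies, each with that median and with the median of how far the bonds have come at its saddle points: this step's class, 273 steps: -56.0 kcal/mol, 23%; a rearrangement of an isocyanide to a nitrile, 195 steps: -19.3 kcal/mol, 61%; an azide-tetrazole ring closure, 382 steps: +0.9 kcal/mol, 36%. B3LYP-D3(BJ)/def2-SVP puts this step's reaction energy too high: on the same geometries ωB97M-V/def2-TZVP gives -57.2 kcal/mol. At ωB97M-V/def2-TZVP the median reaction energy for this step's class would be about -63 kcal/mol in place of -56.0 kcal/mol. At ωB97M-V/def2-TZVP the median reaction energy for the azide-tetrazole ring closure would be about -5 kcal/mol in place of +0.9 kcal/mol, so over half of the steps counted for it are downhill, not uphill.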